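Here is the step I am looking at: `O=C[C@]1(Br)C[C@H:7]2[CH:6]=[CH:1][C@@H:3]1[C:4](=O)[O:9]2>>O=[C:4]=[O:9].O=C[C@]1(Br)C[CH:7]=[CH:6][CH:1]=[CH:3]1`. Which bonds change in it, and how far is its barrier corrected?

Look at the reacting atoms as drawn. C3 carries one hydrogen and is bonded to C1, to the lactone carbonyl carbon C4, and to the quaternary ring carbon that bears bromine and a formyl group. C7 also carries one hydrogen and is bonded to C6, to the lactone oxygen O9, and to a ring methylene, which links it to that quaternary carbon. C1 and C6 are the alkene carbons, each with one hydrogen; C1 is bonded to C3, and C6 to C7. The reactant has three two-atom bridges between C3 and C7: C1 with C6, C4 with O9, and the methylene with the quaternary carbon.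

The step drawn here, read from left to right, is a retro-Diels-Alder loss of carbon dioxide from the bicyclic adduct of a 2-pyrone and an alkene.

Two bonds break: C3-C4 and C7-O9. C4 and O9 leave as carbon dioxide, and O9-C4 rises to a double bond. In the carbon ring, C3-C1 and C6-C7 each rise to a double bond, and C1-C6 drops to a single bond. That ring is now a cyclohexadiene.

One level throughout, B3LYP-D3(BJ)/def2-SVP, gas phase, geometries and harmonic frequencies included; in this class one molecule passes through the saddle point; each barrier is taken from the reactant at its lowest located minimum. The zero-point energy is the vibrational energy left at absolute zero; the saddle point's share less the starting point's is added to the electronic barrier. A correction of -2.7 kcal/mol leads from this step's barrier of 30.0 kcal/mol in electronic energy to 27.3 kcal/mol with zero-point energy. The corrections of 413 counted steps of the class have a median of -2.6 kcal/mol; four fifths lie from -2.7 kcal/mol to -2.4 kcal/mol; the step told here lies at the lower end of that range. Take 2.6 kcal/mol off a further step's electronic barrier to estimate its barrier with zero-point energy; of the class's counted steps at least four in five lay within the margin, 0.2 kcal/mol. Here: 30.0 kcal/mol less 2.6 kcal/mol leaves 27.4 kcal/mol, against 27.3 kcal/mol computed: 0.1 kcal/mol apart, inside the margin. With the geometries unchanged, a better level, ωB97M-V/def2-TZVP, gives this step an electronic barrier of 37.1 kcal/mol.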